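The ring of atoms in which the bonds change belongs to this reaction: `Cc1ccc([C@@H:5]([C:7]#[CH:1])[O:4][CH:9]=[CH2:2])cc1>>Cc1ccc([CH:5]=[C:7]=[CH:1][CH2:2][CH:9]=[O:4])cc1`. At the saddle point the reacting atoms form a ring of six: C1, C7, C5, O4, C9 and C2, in that order round the ring.

Start with the left-hand structure. C5 is a stereocentre carrying one hydrogen, the aryl group with its para methyl, the ether oxygen O4 and the alkyne carbon C7. C7 is joined by a triple bond to the terminal carbon C1, which bears one hydrogen. O4 also holds C9, and C9 is joined by a double bond to the terminal methylene carbon C2. That makes an open chain of six atoms with an unsaturated carbon at each end.

Now the right-hand structure, going round the atoms one bond at a time. The one new sigma link as drawn joins the two chain ends: C2-C1 forms. The one link lost is the ether bond on the aryl-bearing carbon: O4-C5 breaks. O4 stays on C9, and C9-O4 rises to a double bond, which gives the aldehyde. C2-C9 drops to a single bond, and C2 is now a methylene between the aldehyde carbon C9 and C1.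

At the other end of the chain, C5-C7 rises to a double bond. C7-C1, triple in the reactant, is double in the product. C7 is therefore the central carbon of an allene, with C5 and C1 as its two ends.

No hydrogen changes place: C5, C1 and C9 keep one each and C2 keeps two. The aryl group stays on C5, and its methyl group takes part in none of these changes. The product is an open chain again, an allene and an aldehyde linked through C2.

No structure was relaxed in a solvent: each number there rests on single points at the gas-phase geometries and is set against the gas phase; energies are electronic, at B3LYP-D3(BJ)/def2-SVP, the barrier counted from the minimum at the reactant end of the path; 0.5 kcal/mol or less counts as about the same. For this rearrangement the calculation gives a barrier of 22.9 kcal/mol in the gas phase. In acetonitrile the conductor-like model lowers the barrier by 0.9 kcal/mol and SMD lowers it by 1.1 kcal/mol. In toluene the conductor-like model lowers the barrier by 0.5 kcal/mol and SMD lowers it by 1.0 kcal/mol: the first counts as about the same as in the gas phase. Acetonitrile and toluene leave the barrier about where the other does, 0.4 kcal/mol apart, both in the conductor-like model. Charges are IAO charges. The labelled atoms are the alkyne carbons C1 and C7, the aryl-bearing carbon C5, the ether oxygen O4 and the vinyl carbons C9 and C2; at them C2-C1 forms, O4-C5 breaks, C9-O4 and C5-C7 rise to double bonds, C2-C9 drops to a single bond, and C7-C1 is triple in the reactant and double in the product. Signs aside, the labelled atoms bear about as much charge at the transition state as at the reactant end of the path. In every 100 steps computed alike whose labelled atoms bear about as much charge, signs aside, at the transition state, acetonitrile in the conductor-like model lowers the barrier in 48, raises it in 17 and leaves it about the same in 35: this step belongs to the 48 with the lower barrier; in SMD acetonitrile lowers this step's barrier.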